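The bonds to watch stand in the drawing: `C=[C:3]1[CH2:8][N:5]=[N:4][C:9]1(C)O>>C[C:9](O)=[N+:4]=[N-:5].C=[C:3]=[CH2:8]`. C8-N5 breaks. C9-C3 breaks. No new bond forms between atoms that were apart. Instead, C8-C3 rises to a double bond and C9-N4 rises to a double bond.

The starting material is a ring of five atoms, running C3, C8, N5, N4, C9 and closed by the link from C9 to C3. C3 carries a methylene group outside the ring, C9 carries a methyl group and a hydroxyl group, and N4 and N5 are joined by a double bond. Cutting the ring at the two places named leaves two molecules. C3 and C8, with the outer methylene carbon, make up allene, a chain of three carbons. C9, N4 and N5 make up a diazo compound, with the methyl and hydroxyl groups on C9, a formal plus charge on N4 and a formal minus charge on N5.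

What does it cost to reach the saddle point of this breakup? And how far does that figure differ from one level of theory to another?

The saddle point and the minima on both sides were optimised at B3LYP-D3(BJ)/def2-SVP. The levels M06-2X/def2-TZVP and ωB97M-V/def2-TZVP are single points on those same structures. To keep the bookkeeping plain, what follows is electronic energy at B3LYP-D3(BJ)/def2-SVP in the gas phase wherever nothing else is named, with each barrier counted from the minimum at the reactant end of the path.

Start with what a change of level does to the figure, taking the levels in the order just named. Going from B3LYP-D3(BJ)/def2-SVP to M06-2X/def2-TZVP//B3LYP-D3(BJ)/def2-SVP, in electronic energy in the gas phase, raises the barrier, counted from the minimum at the reactant end of the path, by 7.4 kcal/mol. On the same structures, going from B3LYP-D3(BJ)/def2-SVP to ωB97M-V/def2-TZVP//B3LYP-D3(BJ)/def2-SVP, in electronic energy in the gas phase, raises the barrier, counted from the minimum at the reactant end of the path, by 9.9 kcal/mol.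

Now the barriers themselves, in that same order of levels. The barrier in electronic energy above the minimum at the reactant end of the path in the gas phase, always with the saddle point and the minima on both sides as optimised at B3LYP-D3(BJ)/def2-SVP, comes to 56.9 kcal/mol at B3LYP-D3(BJ)/def2-SVP, 64.3 kcal/mol at M06-2X/def2-TZVP and 66.8 kcal/mol at ωB97M-V/def2-TZVP.

And the energy of the whole step, from the ring to the two products? For this breakup the calculation returns a 45.2 kcal/mol reaction energy in electronic energy between the minima at the two ends of the path at B3LYP-D3(BJ)/def2-SVP in the gas phase. The first of the single points assigns it a 50.5 kcal/mol reaction energy in electronic energy between the minima at the two ends of the path at M06-2X/def2-TZVP//B3LYP-D3(BJ)/def2-SVP in the gas phase. The second assigns it a 54.2 kcal/mol reaction energy in electronic energy between the minima at the two ends of the path at ωB97M-V/def2-TZVP//B3LYP-D3(BJ)/def2-SVP in the gas phase.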